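I begin where the forecaster began. It could see the structures, the bonds that change, the level, the medium and the question. It could see no number from the calculation. So I put the drawn step in front of me: `CO/[CH:5]=[CH:1]\[CH:7]=[CH2:6].FC[CH:3]=[O:4]>>CO[C@H:5]1[CH:1]=[CH:7][CH2:6][C@@H:3](CF)[O:4]1`.

As drawn, from left to right, this step is a hetero-Diels-Alder reaction of a diene with a heterodienophile.

Partner A is `[CH2:6]=[CH:7]/[CH:1]=[CH:5]\OC`, which bears C1, C5, C6 and C7, and partner B is `[O:4]=[CH:3]CF`, which bears C3 and O4.

I read the labels before anything else. The chain of partner A runs C5, C1, C7, C6. C5 carries the methoxy group. C6 is the methylene end. In partner B, C3 is the aldehyde carbon and carries the fluoromethyl group, and O4 is its oxygen. Two bonds form: C6-C3 and C5-O4. Each end of the chain takes one atom of the carbonyl group. The product is a six-membered ring with one oxygen in it. C7-C1 rises to a double bond. C6-C7 drops to a single bond. C1-C5 drops to a single bond. C3-O4 drops to a single bond. That settles the atoms, and I move on to the reasoning.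

The forecaster reasoned that the methoxy group on C5 would push electron density into the diene. It expected C6 to be the nucleophilic end of that chain. It thought the fluoromethyl group would pull density from C3. The forecaster concluded that C3 should be the electrophilic end. It argued that the two new bonds should form to very different degrees. It expected C6-C3 to be well advanced at the transition state. It expected C5-O4 to stay stretched to a long distance. The forecaster judged that the transition state would be early, since one of the two bonds would be barely begun. The forecaster reasoned that a simple aldehyde and a single alkoxy group should give the barrier of an uncatalysed but electronically biased cycloaddition.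

Now I turn to the calculation, and I start with the kind of path. The path runs in one stage. The saddle point has a single imaginary frequency of 516i cm-1.

I take the carbon-carbon bond now. The optimised structure has C6-C3 at 2.02 Å at the transition state. The forecast of 2.05 Å for C6-C3 is 0.03 Å longer than the calculated value and counts as a hit. The path closes with C6-C3 at 1.53 Å at the product end of the path.

The carbon-oxygen bond is my next stop. The same structure shows C5-O4 at 2.14 Å at the transition state. The forecast of 2.55 Å for C5-O4 is 0.41 Å longer than the calculated value. The path closes with C5-O4 at 1.41 Å at the product end of the path.

Lengths are one measure, and I want a second one. The bond orders are of Wiberg's kind, in the IAO basis and the charges are IAO charges, at B3LYP-D3(BJ)/def2-SVP. The bond order of C6-C3 at the transition state, 0.49, is larger than that of C5-O4, 0.26. Around the chain I find a C7-C1 bond order of 1.46 at the transition state, a C6-C7 bond order of 1.37 and a C1-C5 bond order of 1.37. The carbonyl group has a C3-O4 bond order of 1.42.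

How far have the two new bonds come? C6-C3 stands at 50% of its change in bond order, and C5-O4 stands at 28% of its change in bond order. On average the two forming bonds stand at 39% of their change in bond order. At the transition state, C6-C3 is further along than C5-O4. The motion across the saddle point is worth a look too. Of the stretching of the two forming bonds in the imaginary mode, C6-C3 makes up 70%, and of the stretching of the two forming bonds in the imaginary mode, C5-O4 makes up 30%.

That brings me to the look of the transition state. The blind forecast that the transition state would be early holds: the transition state is early.

Which way does charge move between the partners? Partner A has given up 0.29 e of charge at the transition state, and partner B has taken up 0.29 e of charge at the transition state. I check the atoms of the carbon-oxygen bond. The oxygen shows O4 with a charge of -0.38 e at the reactant end of the path and O4 with a charge of -0.51 e at the transition state. Its carbon partner shows C5 with a charge of 0.07 e at the reactant end of the path and C5 with a charge of 0.20 e at the transition state.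

The frontier orbitals belong here as well. I find the HOMO of partner A at -5.6 eV at B3LYP-D3(BJ)/def2-SVP and the LUMO of partner B at -1.3 eV at B3LYP-D3(BJ)/def2-SVP. The gap from the HOMO of partner B to the LUMO of partner A at B3LYP-D3(BJ)/def2-SVP, 6.9 eV, is larger than the gap from the HOMO of partner A to the LUMO of partner B at B3LYP-D3(BJ)/def2-SVP, 4.3 eV.

Energies come last, and I fix the terms before I use them. Here the level is PBE0-D3(BJ)/def2-TZVP//B3LYP-D3(BJ)/def2-SVP in the gas phase, energies are told in electronic energy and a barrier is measured from the separated molecules, save where something else is named. This step's numbers are for its exo transition state, which lies above the endo one. The whole reaction comes to a -35.5 kcal/mol reaction energy in electronic energy between the separate, relaxed molecules of the two sides at PBE0-D3(BJ)/def2-TZVP//B3LYP-D3(BJ)/def2-SVP in the gas phase.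

Next is the price of bending each partner into shape. The electronic distortion energy of partner B at B3LYP-D3(BJ)/def2-SVP in the gas phase, 16.2 kcal/mol, is smaller than that of partner A, 27.4 kcal/mol. The 27.4 kcal/mol of electronic energy to distort partner A, the 16.2 kcal/mol of electronic energy to distort partner B and the electronic interaction energy of -30.8 kcal/mol between them add up to the barrier of 12.8 kcal/mol in electronic energy above the separated molecules at B3LYP-D3(BJ)/def2-SVP in the gas phase.

I end on the barrier itself, across the methods. The barrier in electronic energy above the separated molecules in the gas phase, always with the saddle point and the minima on both sides as optimised at B3LYP-D3(BJ)/def2-SVP, comes to 12.8 kcal/mol at B3LYP-D3(BJ)/def2-SVP, 20.0 kcal/mol at B3LYP/6-31G(d), 16.1 kcal/mol at ωB97X-D/def2-SVP, 20.9 kcal/mol at ωB97X-D/def2-TZVP and 15.4 kcal/mol at PBE0-D3(BJ)/def2-TZVP. The blind forecast of 20.0 kcal/mol for the barrier in electronic energy above the separated molecules at PBE0-D3(BJ)/def2-TZVP//B3LYP-D3(BJ)/def2-SVP in the gas phase lies 4.6 kcal/mol over the calculated value.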